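The forecaster saw `CCc1ccccc1-c1cccc2cc(C[N@@H+:7](CCC(=O)O)[C@:4](Oc3ccccc3)(OC(C)(C)C)[O-:2])sc12.c1c[c:11](=[O:1])[nH:9]cc1>>c1(sc2c(cccc2c1)-c1ccccc1CC)C[N:7](CCC(O)=O)[C@:4]([OH:2])(Oc1ccccc1)OC(C)(C)C.[OH:1][c:11]1cccc[n:9]1` and thought of a shuttle. The drawing shows a proton relay via 2-pyridone which converts a zwitterionic tetrahedral adduct into the neutral form.

Read the larger partner from the nitrogen outward. N7 carries H7 and a formal positive charge, and it is bonded to C4. C4 bears O2, which has a formal negative charge, along with a phenoxy group and a tert-butoxy group. N7 also holds a chain ending in a carboxylic acid, and a methylene link to a fused sulfur ring system that bears an ethylphenyl group. None of the bonds that change lies in that ring system. In the pyridone, N9 carries H9, and the neighbouring C11 carries O1 as a carbonyl oxygen. On the product side, O2 holds the former H9 as a hydroxyl group and N7 is a neutral amine. O1 holds the former H7, and the pyridone has become a hydroxypyridine with N9 bare of hydrogen. Two bonds form, O2-H9 and H7-O1, and two break, N7-H7 and N9-H9.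

The forecaster pictured the pyridone handing H9 to O2 while O1 took H7 from N7. It reasoned that the reactant side was a charge-separated species in the gas phase. It argued that neutralising those charges should pay for the step. The forecaster judged the real cost to be tightening the ring and moving light atoms. It reasoned that the alkoxide was the strongest base present, so H9 should go first. The ammonium proton H7 would have to wait until O1 had become basic enough to pull it. The forecaster pictured a transition state with N7-H7 moderately stretched and N9-H9 well stretched. Neutralising the charge early was thought to offset the cost of reorganising the partners. The forecaster judged the barrier from that balance.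

Now the calculation. Behind energies and coordinates stands a neural network potential named OrbMol v2. Gas-phase electronic energy is meant, counted from the minimum at the start of the path; at the reactant end the molecules form a single complex.

The energy balance comes next, and this step carries a 2.7 kcal/mol reaction energy from the first minimum to the last, the products lying together as one complex. At this level the step is uphill between those minima, so the guess that neutralising the charges would pay for it did not hold. For the climb, the calculation returns a barrier that comes to 8.3 kcal/mol. The blind guess of 3.0 kcal/mol for the barrier turned out 5.3 kcal/mol too low. A single arrangement and conformer of the partners was followed, and a lower one may exist.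

Now the bonds, with the two that form. The products have O2-H9 at 1.00 Å at the path's end and H7-O1 measuring 0.99 Å at the path's end. The saddle point has O2-H9 of length 1.05 Å in the transition state and H7-O1 measuring 1.31 Å in the transition structure. GFN2-xTB supplied the Wiberg bond orders. On that scale the saddle point carries O2-H9 with a bond order of 0.67 in the transition structure and H7-O1 with a bond order of 0.34. The two bonds to nitrogen there show N7-H7 with a bond order of 0.54 and N9-H9 with a bond order of 0.18. The two carbon-oxygen bonds, one in each partner, come to C4-O2 with a bond order of 1.07 and O1-C11 with a bond order of 1.29.

The lengths of the bonds to nitrogen remain. The reactants have N7-H7 at 1.04 Å at the path's start and N9-H9 measuring 1.04 Å at the path's reactant end. On the ammonium side the transition state has N7-H7 of length 1.21 Å at the saddle. The forecast of 1.22 Å for N7-H7 turned out 0.01 Å too long. On the pyridone side the same structure has an N9-H9 distance of 1.55 Å in the transition state. The guess of 1.50 Å for N9-H9 ended up 0.05 Å too short. The potential approximates ωB97M-V/def2-TZVPD. A fit to DFT on steps of this kind lowered the energy of the saddle point by three tenths of a kcal/mol. Zero-point energy is not part of the electronic energies, while a hydrogen moves in this step.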